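Let us put the step on the board: `C[C:3](=O)[O:8]/[CH:7]=[CH:5]\[C:4](c1cccc(Cl)c1)=[O:6]>>C[C:3](=O)[O:6]/[C:4](c1cccc(Cl)c1)=[CH:5]\[CH:7]=[O:8]`. On seeing this, the forecaster pictured a single shift with C3 leaving O8 and O6 picking it up in one move. The forecaster reasoned that no charged intermediate would be needed.

Let us read the drawing slowly before we follow that thought. C3 is the carbon of the acetyl group, with its methyl and its own carbonyl oxygen, and on the left it is bound to O8. O8 is bound to C7, C7 is doubly bound to C5, C5 is joined to C4, and C4 carries the chlorophenyl ring and the ketone oxygen O6. On the right the acetyl group is bound to O6, and O8 is left as an aldehyde oxygen on C7. The methyl stays on C3 and the ring stays on C4 on both sides of the arrow. As drawn, from left to right, this step is a 1,5-shift of an acyl group between the two oxygens of an enol ester of a 1,3-dicarbonyl compound.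

Let us write down what has to change. The bond O6-C3 forms and O8-C3 breaks. Along the chain, C4-C5 rises to a double bond and C7-O8 rises to a double bond. O6-C4 drops to a single bond and C5-C7 drops to a single bond.

What would the saddle point look like from these structures alone? The forecaster reasoned that the two ends of the migrating system were electronically similar, and it concluded that the transition state should be central. It expected both partial carbon-oxygen bonds to have similar lengths. It expected the forming O6-C3 to be slightly longer than the breaking O8-C3, since O6 should be the less developed nucleophile at the ketone stage.

The height of the climb is a separate question on the board. The forecaster argued that the acetyl carbon would have to give up its carbonyl character, and that the chain would have to lose some conjugation. It expected the polarized cyclic array to find no stabilization from any surroundings, and it reasoned that this should add to the barrier.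

Now we turn to the calculation, one item at a time, and we begin with the bonds at C3. The optimised structures have O8-C3 at 1.40 Å at the reactant end of the path and O8-C3 at 1.77 Å at the transition state. For the breaking bond, the forecast of 1.90 Å for O8-C3 was 0.13 Å too long, which counts as a hit. On the other side of C3 we read O6-C3 at 1.76 Å, against O6-C3 at 1.40 Å at the product end of the path. The blind forecast of 1.98 Å for O6-C3 at the transition state was 0.22 Å too long. O6-C3 at the transition state, 1.76 Å, and O8-C3, 1.77 Å, are about the same.

How far has the bonding moved at that point? Bond orders are Wiberg bond orders in the IAO basis and charges are IAO charges, at B3LYP-D3(BJ)/def2-SVP. The two bonds at C3 show O6-C3 with a bond order of 0.45 at the transition state and O8-C3 with a bond order of 0.45. In the chain we have C4-C5 with a bond order of 1.32 and C7-O8 with a bond order of 1.44. Next to them stand O6-C4 with a bond order of 1.39 and C5-C7 with a bond order of 1.39.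

We can also write the charges on the three atoms of the shift, each beside its value at the start. The ketone oxygen has -0.44 e on O6 at the reactant end of the path and -0.40 e on O6 at the transition state. The ester oxygen has -0.32 e on O8 at the reactant end of the path and -0.38 e on O8 at the transition state. The acetyl carbon has 0.55 e on C3 at the reactant end of the path and 0.55 e on C3 at the transition state.

Back to the two bonds at C3, now as a share of their whole journey. O6-C3 has covered 47% of the way to its product bond order, and O8-C3 has covered 53% of the way to its product bond order. The two forming and breaking bonds have made 50% of their change in bond order on average, with a synchronicity of 0.94 at the transition state. The blind forecast that the transition state would be central holds: the saddle point is central.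

That leaves the energy, and we fix the convention on the board. Barriers are counted from the reactant at its lowest located minimum; unless something else is named they are given in electronic energy, in the gas phase, at ωB97M-V/def2-TZVP//B3LYP-D3(BJ)/def2-SVP. For the whole step the calculation has a 3.1 kcal/mol reaction energy in electronic energy between the separate, relaxed molecules of the two sides at ωB97M-V/def2-TZVP//B3LYP-D3(BJ)/def2-SVP in the gas phase. The saddle point itself stands at a barrier of 16.8 kcal/mol in electronic energy above the reactant at its lowest located minimum at ωB97M-V/def2-TZVP//B3LYP-D3(BJ)/def2-SVP in the gas phase. The blind forecast of 33.0 kcal/mol for the barrier in electronic energy above the reactant at its lowest located minimum at ωB97M-V/def2-TZVP//B3LYP-D3(BJ)/def2-SVP in the gas phase was 16.2 kcal/mol too high.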